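What barrier does the step `CO[CH2:8][C@@H:7](C=O)[O:1][C:4](SC)=[S:3]>>CO/[CH:8]=[CH:7]\C=O.CS[C:4](=[O:1])[SH:3]` have, and what does its transition state look like?

The forecaster saw the structures, the bonds that change, the level and the medium, and it saw no number of the calculation. The step drawn here, read from left to right, is a Chugaev elimination.

The structures can be read as follows. In the reactant `CO[CH2:8][C@@H:7](C=O)[O:1][C:4](=[S:3])SC`, C7 carries the aldehyde group and O1, and C8 carries the methoxy group and H8. O1 is joined to C4, and C4 bears the doubly bonded sulfur S3 and a second sulfur with a methyl group. The products are `CO/[CH:8]=[CH:7]\C=O` and `CS[C:4](=[O:1])[SH:3]`. H8-S3 forms, while H8-C8 and C7-O1 break. C8-C7 gains double-bond character, O1-C4 rises to a double bond and C4-S3 drops to a single bond. The atoms H8, C8, C7, O1, C4 and S3 make up a ring of six atoms at the transition state.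

The forecaster pictured S3 reaching over to H8 in one motion as the carbon-oxygen bond broke. It expected this cleavage to run ahead of the hydrogen transfer. Some positive charge should then develop at C7. The aldehyde group on C7 should disfavour that charge and raise the barrier slightly. The forecaster reasoned that conjugation of the forming double bond with the aldehyde group would lower the energy somewhat. The forecaster judged that these effects would roughly balance. It expected C7-O1 to be considerably stretched at the transition state. H8-S3 should be mostly formed there but still elongated. The forecaster reasoned that bond breaking would lead bond making with both about midway, so the transition state should be central.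

Now the calculation. What follows is electronic energy with zero-point energy at ωB97M-V/def2-TZVP on geometries from B3LYP-D3(BJ)/def2-SVP in the gas phase, with each barrier counted from the reactant at its lowest located minimum, wherever nothing else is named. For the step as a whole, the calculation has a reaction energy of -0.9 kcal/mol in electronic energy with zero-point energy between the separate, relaxed molecules of the two sides at ωB97M-V/def2-TZVP//B3LYP-D3(BJ)/def2-SVP in the gas phase. The climb to the saddle point is a barrier that comes to 42.3 kcal/mol in electronic energy with zero-point energy above the reactant at its lowest located minimum at ωB97M-V/def2-TZVP//B3LYP-D3(BJ)/def2-SVP in the gas phase. The blind forecast of 31.0 kcal/mol for the barrier in electronic energy with zero-point energy above the reactant at its lowest located minimum at ωB97M-V/def2-TZVP//B3LYP-D3(BJ)/def2-SVP in the gas phase proved 11.3 kcal/mol too low.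

Next come the geometries, starting with the bond that joins the aldehyde-bearing carbon to oxygen. The path opens with C7-O1 at 1.43 Å at the reactant end of the path, and the saddle point has C7-O1 at 2.05 Å at the transition state. The forecast of 1.95 Å for C7-O1 proved 0.10 Å too short, which counts as a hit.

The new bond to sulfur closes the path as H8-S3 at 1.35 Å at the product end of the path, and the optimised saddle-point structure has H8-S3 at 1.89 Å at the transition state. The forecast of 1.65 Å for H8-S3 proved 0.24 Å too short.

For the bond that gives up the hydrogen, the path opens with H8-C8 at 1.11 Å at the reactant end of the path, and the saddle point has H8-C8 at 1.21 Å at the transition state.

The remaining question is how far each bond has come. Charges are IAO charges and bond orders are Wiberg bond orders in the IAO basis, at B3LYP-D3(BJ)/def2-SVP. The atom that leaves C7 appears as O1 with a charge of -0.30 e at the reactant end of the path and then as O1 with a charge of -0.42 e at the transition state. The three drawn bonds show a bond order of 0.26 for H8-S3, a bond order of 0.64 for H8-C8 and a bond order of 0.32 for C7-O1. Within the ring, the other three bonds show a bond order of 1.24 for C8-C7, a bond order of 1.47 for O1-C4 and a bond order of 1.31 for C4-S3. Set side by side, the bond order of H8-C8 at the transition state, 0.64, is larger than that of C7-O1, 0.32.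

In terms of progress, H8-S3 stands at 26% of its change in bond order at the transition state, H8-C8 stands at 31% of its change in bond order, and C7-O1 stands at 64% of its change in bond order. The three forming and breaking bonds have made 41% of their change in bond order on average, and the saddle point has a synchronicity of 0.71 at the transition state. The path has a single stage, and along the path C7-O1 changes before H8-S3. C7-O1 is further along than H8-C8 at the transition state. The blind forecast that the transition state would be central holds: the saddle point is central.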